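The question is which bonds change in the step `C=C/[CH:2]=[N+:6](\C)[CH2-:3].N#CC[CH:1]=[CH2:8]>>C=C[C@@H:2]1[N:6](C)[CH2:3][CH2:8][C@H:1]1CC#N`, and what barrier the step carries.

Two bonds have to be made, C2-C1 and C3-C8, and two double bonds are given up: C2-N6 drops to a single bond and C1-C8 drops to a single bond. No atom leaves.

The structures show where these bonds lie. The first reactant, `C=C/[CH:2]=[N+:6](/[CH2-:3])C`, supplies a chain of three atoms. C2 carries one hydrogen and a vinyl group, and it is double-bonded to N6. N6 carries a methyl group and a formal plus charge, and a single bond joins it to C3, a methylene end with a formal minus charge. The second reactant, `[CH2:8]=[CH:1]CC#N`, supplies the two carbons of its double bond: C8 is the terminal methylene, and C1 bears a cyanomethyl group.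

The ends of the chain, C2 and C3, are the atoms that take up new partners. C2 bonds to C1, and C3 bonds to C8. The result is `C=C[C@H:2]1[C@H:1](CC#N)[CH2:8][CH2:3][N:6]1C`, a saturated ring of five atoms: N6, C2, C1, C8 and C3. The vinyl group stands on C2, the cyanomethyl group on C1 and the methyl group on N6. The product is neutral as drawn, and C2 and C1 are stereocentres, each with one hydrogen.

The saddle point has the reacting atoms in a ring of five atoms, and its shape is exo.

Each number in a solvent rests on single points at the gas-phase geometries, in electronic energy at B3LYP-D3(BJ)/def2-SVP, and is set against the gas phase; the barrier is counted from the complex of the two partners; up to 0.5 kcal/mol counts as about the same.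

The calculation gives the step a barrier of 2.6 kcal/mol in the gas phase.

With the conductor-like model, acetonitrile raises the barrier by 0.6 kcal/mol; toluene raises it by 0.3 kcal/mol: the second counts as about the same as in the gas phase.

In the product C1 has three carbon neighbours: C2, C8 and the methylene carbon of the cyanomethyl group.

With SMD, acetonitrile raises the barrier by 0.8 kcal/mol; toluene raises it by 0.4 kcal/mol: the second counts as about the same as in the gas phase.

N6 has three single bonds in the product as drawn: to C2, to C3 and to the methyl carbon.

Which of the two continuum models is used, the conductor-like one or SMD, moves the barrier by no more than 0.5 kcal/mol for either solvent.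

The charges are IAO charges.

The labelled atoms are C2, the carbon bearing the vinyl group; N6, the nitrogen bearing the methyl group; C3, the methylene end of the chain; and C1 and C8, the two carbons of the reacting double bond: C2-C1 and C3-C8 form, and C2-N6 and C1-C8 each drop to a single bond.

At the transition state the labelled atoms bear about as much charge, signs aside, as at the reactant end of the path.

In every 100 steps computed alike whose labelled atoms bear about as much charge, signs aside, at the transition state, acetonitrile in the conductor-like model lowers the barrier in 48, raises it in 17 and leaves it about the same in 35: this step belongs to the 17 with the higher barrier; in SMD acetonitrile raises this step's barrier.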